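`C[Se:4]c1ccc(C(F)(F)F)cc1.C[C:9](=[O:3])[O:5][OH:1]`

Which bonds have to be made and broken among Se4, O1, H1, O3 and O5? Read them off the reaction as drawn: `C[Se:4]c1ccc(C(F)(F)F)cc1.C[C:9](=[O:3])[O:5][OH:1]>>C[Se@:4](c1ccc(C(F)(F)F)cc1)=[O:1].C[C:9]([OH:3])=[O:5]`. As drawn, from left to right, this step is an oxidation of a selenide to the selenoxide by a peracid.

What stands on the left? You have two molecules there. One is an aryl methyl selenide: Se4 carries a methyl group and a benzene ring, and that ring bears a trifluoromethyl group at the position opposite Se4. The other is peracetic acid: C9 carries a methyl group, a double bond to O3 and a single bond to O5, and O5 is joined to O1, which ends in H1.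

And on the right? You find the selenoxide and acetic acid. In the selenoxide, Se4 has three partners, namely the methyl carbon, the ring carbon and O1, and the drawing gives this selenium a defined configuration. In acetic acid, C9 carries its methyl group, O3 with the former H1 on it, and O5.

Now count the changes with me: two bonds form and two break. What is new? Se4-O1 forms, and it is drawn as a double bond. H1-O3 forms too, which makes O3 the hydroxyl oxygen of the acid. What is gone? O1-O5 breaks, and O1-H1 breaks. You can follow each atom that moves: O1 passes from O5 to Se4, and H1 passes from O1 to O3.

What happens at C9, then? Look at its two oxygens. O5-C9 rises to a double bond, and C9-O3 drops to a single bond.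

Only the level of the energy changes: the geometries are those of B3LYP-D3(BJ)/def2-SVP; reaction energies are differences between the separate, relaxed molecules of the two sides; all energies are electronic energies in the gas phase. At B3LYP-D3(BJ)/def2-SVP this step's reaction energy is -23.3 kcal/mol; at ωB97M-V/def2-TZVP it is -29.1 kcal/mol; the shift is -5.8 kcal/mol. Among the 36 steps counted for this class, the median shift is -5.4 kcal/mol and eight of ten fall between -6.0 kcal/mol and -4.1 kcal/mol; this step is among those counted and lies inside that span. For a further step of this class, the estimate of the reaction energy at ωB97M-V/def2-TZVP is the value at B3LYP-D3(BJ)/def2-SVP less 5.4 kcal/mol, usually to within 1.3 kcal/mol (how far the span above reaches from its median); that margin is on the change of level alone. On this step: -23.3 kcal/mol less 5.4 kcal/mol gives -28.7 kcal/mol; the value computed at ωB97M-V/def2-TZVP is -29.1 kcal/mol; 0.4 kcal/mol apart, inside the margin.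

How often such an estimate holds was counted on some computed cases of the class; for further cases it may hold less often.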